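At the reactant end of the path the two partners lie in one complex, each with its bonds as drawn. The step to follow is `CC(=O)[N-:4][N+:7](C)=[CH2:9].C[Se][CH:2]=[CH2:6]>>C[Se][C@H:2]1[N:4](C(C)=O)[N:7](C)[CH2:9][CH2:6]1`.

In `[CH2:9]=[N+:7](C)[N-:4]C(C)=O`, N7 carries a formal positive charge, a methyl group and a double bond to the methylene carbon C9, while N4 carries a formal negative charge and the acetyl group. N4 and N7 are bonded to each other. In `[CH2:6]=[CH:2][Se]C`, C2 carries the methylseleno group and a double bond to the methylene carbon C6.

The step drawn here, read from left to right, is a 1,3-dipolar cycloaddition of an azomethine imine to an alkene.

Reading the two sides of the arrow, C9-C6 forms and N4-C2 forms as well. C9-N7 drops to a single bond, and C6-C2 drops to a single bond. The formal charges on N4 and N7 are gone on the product side. C2 keeps the methylseleno group, N4 keeps the acetyl group and N7 keeps the methyl group. The product `C[Se][C@@H]1CCN(C)N1C(C)=O` holds a ring of five members, two of them nitrogen atoms. The transition state has the endo shape, with the methylseleno group as the reference group.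

Four atoms carry the story: C9 and C6 on one side of the new ring, N4 and C2 on the other. Their distances are the ones to read along the path. Here the level is B3LYP-D3(BJ)/def2-SVP in the gas phase, energies are told in electronic energy and a barrier is measured from the complex of the two partners, save where something else is named. The bond orders are of Wiberg's kind, in the IAO basis. In the calculation, the point at 4% of the stretch of the path in which the bonds change has an electronic energy at B3LYP-D3(BJ)/def2-SVP in the gas phase of 3.5 kcal/mol above the complex of the two partners, with 2.66 Å for C9-C6 (bond order 0.09), 2.68 Å for N4-C2 (0.06).

Where does the transition state lie? The transition state is reached at 38% of the stretch of the path in which the bonds change.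

How high is it above the complex of the partners? The climb comes out as a 9.4 kcal/mol barrier above the complex of the two partners, in electronic energy at B3LYP-D3(BJ)/def2-SVP in the gas phase. Beside it, the calculation also gives a 12.5 kcal/mol barrier above the complex of the two partners, in electronic energy at ωB97M-V/def2-TZVP//B3LYP-D3(BJ)/def2-SVP in the gas phase.

How far have the bond changes come at the transition state? Judged by how far the bond changes have come at the transition state, 33% on average (under 40% early, over 60% late), the transition state is early; the per cent of the stretch says where it lies on the way, which is another measure.

Do the two new bonds change together or one after the other? Along the path N4-C2 lags behind C9-C6.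

Which of them has come further at the transition state? At the transition state, N4-C2 is less advanced than C9-C6. C9-C6 is half changed at 42% of the stretch of the path in which the bonds change, and N4-C2 is half changed at 63% of that stretch.

The atoms to read once more are C9 and C6, then N4 and C2. For these two pairs, the point at 49% of the stretch of the path in which the bonds change has an electronic energy at B3LYP-D3(BJ)/def2-SVP in the gas phase of 7.4 kcal/mol above the complex of the two partners, with 1.93 Å for C9-C6 (bond order 0.63), 2.29 Å for N4-C2 (0.36).

From the point at 49% of that stretch the energy has 45.0 kcal/mol yet to fall to the minimum at the product end of the path. The step has a reaction energy of -37.6 kcal/mol between the minima at the two ends of the path, in electronic energy at B3LYP-D3(BJ)/def2-SVP in the gas phase.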